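`[H]/N=[C:4](\N)[O:8]N.C[CH:5]=[CH2:1]`

C1-C4 forms, C5-O8 forms and C4-O8 breaks in this reaction: `[H]/N=[C:4](\N)[O:8]N.C[CH:5]=[CH2:1]>>[H]/N=[C:4](\N)[CH2:1][C@H:5](C)[O:8]N`. The steps of one class all share one pattern of changing bonds between the same elements; in this step a carbon-carbon bond forms, a carbon-oxygen bond forms, a carbon-oxygen bond breaks and a carbon-carbon double bond becomes a single bond; the members are steps that start from two molecules, taken from a public data set and computed anew. Membership goes by the changing bonds and by which of them share an atom, not by what else the molecules bear; the largest member has 10 non-hydrogen atoms.

One molecule is built around a single carbon, C4. This carbon bears an imino group through a double bond, an amino group through a single bond, and O8 through a single bond, and it carries no hydrogen. O8 has just two neighbours: C4 and the nitrogen of a second amino group. The other molecule is propene. Its double bond joins C1, a methylene end with two hydrogens, to C5, which bears one hydrogen and the methyl group. Both molecules are neutral as drawn, and so is the product.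

C1-C4, a new bond, joins the methylene end of propene to the central carbon. C5-O8, a new bond, joins the methyl-bearing alkene carbon to the oxygen. C5-C1 drops to a single bond. At the saddle point the reacting atoms C1, C4, C5 and O8 form a ring of four atoms. The product is a single molecule: C4 now bears C1 where it once bore O8, and C5, a stereocentre as drawn, now bears O8 with its amino group, along with the methyl group, one hydrogen and C1.

In this class two molecules meet at the saddle point; its barriers here are measured from the separated molecules, at B3LYP-D3(BJ)/def2-SVP, on that level's own geometries and harmonic frequencies, each gas ideal at 1 atm, 298.15 K. Three terms lead from the electronic barrier to the free energy of activation: zero-point energy, thermal enthalpy, and minus the temperature times the entropy, each as a change. This step's barrier goes from 55.9 kcal/mol in electronic energy to 68.6 kcal/mol in free energy: by +12.7 kcal/mol. By itself the entropy term is +13.3 kcal/mol: two molecules that moved freely are one unit at the saddle point, and that motion is now vibration. 170 of this class's steps give a median correction of +12.6 kcal/mol; their middle four fifths span +9.8 kcal/mol to +14.2 kcal/mol; the step told here lies inside that range. With only the electronic barrier of a further step in hand: add 12.6 kcal/mol, keep 2.8 kcal/mol as margin; at least four of five counted steps lay inside. Here: 68.5 kcal/mol by the sum, 68.6 kcal/mol by the calculation: 0.1 kcal/mol apart, inside the margin.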